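What has to happen to the bonds? In `C[O:3][C:7](=O)[NH:5][N:9]=O` the methoxy oxygen O3 is bound to the carbonyl carbon C7, C7 to the nitrogen N5, and N5 to the nitroso nitrogen N9. The products are `C[O:3][N:9]=O` and `O=[C:7]=[NH:5]`. One bond forms, O3-N9. Two bonds break, N5-N9 and C7-O3. N5-C7, drawn single in the reactant, rises to a double bond in the second product. All four changes belong to the same step, and at the saddle point the reacting atoms O3, C7, N5 and N9 form a ring of four atoms.

A sceptic asks at once what a barrier for this step is worth as a number. It is always a barrier at some level. The convention comes ahead of any energy: what follows is electronic energy at B3LYP-D3(BJ)/def2-SVP in the gas phase wherever nothing else is named, with each barrier counted from the minimum at the reactant end of the path. The saddle point and the minima on both sides were optimised there, and every other level is a single point on those structures.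

How high is the climb at the geometry's own level? The calculation finds a 45.9 kcal/mol barrier in electronic energy above the minimum at the reactant end of the path at B3LYP-D3(BJ)/def2-SVP in the gas phase. And where does the step end? The two fragments lie at a 16.9 kcal/mol reaction energy in electronic energy between the minima at the two ends of the path at B3LYP-D3(BJ)/def2-SVP in the gas phase.

What does the dispersion term contribute to that barrier? Leaving it out yields a 46.5 kcal/mol barrier in electronic energy above the minimum at the reactant end of the path at B3LYP/def2-SVP//B3LYP-D3(BJ)/def2-SVP in the gas phase. Stated as a shift, at B3LYP-D3(BJ)/def2-SVP, in electronic energy, the D3(BJ) dispersion term moves the barrier, counted from the minimum at the reactant end of the path, by 0.6 kcal/mol, which counts as about the same. For the end of the path the same level has a 16.2 kcal/mol reaction energy in electronic energy between the minima at the two ends of the path at B3LYP/def2-SVP//B3LYP-D3(BJ)/def2-SVP in the gas phase.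

What remains to be known is the answer of the third level. Its single points give a 47.6 kcal/mol barrier in electronic energy above the minimum at the reactant end of the path at ωB97M-V/def2-TZVP//B3LYP-D3(BJ)/def2-SVP in the gas phase. The products come out with a 15.2 kcal/mol reaction energy in electronic energy between the minima at the two ends of the path at ωB97M-V/def2-TZVP//B3LYP-D3(BJ)/def2-SVP in the gas phase. As for the shift in the barrier, set against B3LYP-D3(BJ)/def2-SVP, ωB97M-V/def2-TZVP//B3LYP-D3(BJ)/def2-SVP raises the barrier, counted from the minimum at the reactant end of the path, by 1.7 kcal/mol, both in electronic energy in the gas phase.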